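In the reaction `CC(=O)c1ccc(-[c:2]2[n:9][s:5][c:8](=O)[o:7]2)cc1>>CC(=O)c1ccc([C:2]#[N+:9][S-:5])cc1.O=[C:8]=[O:7]`, the ring carbon C2 carries a benzene ring, and that benzene ring bears an acetyl group para to C2. As drawn, from left to right, this step is a loss of carbon dioxide from a 1,3,4-oxathiazol-2-one to a nitrile sulfide.

The reactant `CC(=O)c1ccc(-[c:2]2[n:9][s:5][c:8](=O)[o:7]2)cc1` is built on a five-membered ring, which runs from C2 through N9, S5, C8 and O7 and back to C2. Two of the ring atoms carry a group outside the ring: C2 has the benzene ring, and C8 has an exocyclic carbonyl oxygen. N9, S5 and O7 carry nothing outside the ring, and no ring atom bears hydrogen. C2 stands between N9 and O7, and C8 stands between S5 and O7. O7 is therefore the single atom that bridges the two ring carbons on one side, while the pair N9 and S5 links them on the other. As drawn, C2-N9 is the one double bond within the ring.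

Two bonds break: C2-O7 and S5-C8. These two cuts divide the ring into two fragments, one holding C2, N9 and S5, the other holding C8 and O7 with the carbonyl oxygen. The nitrogen-sulfur bond is on neither list of changes, so N9 and S5 remain bonded. The benzene ring and the acetyl group are drawn alike on both sides of the arrow, and every atom of the reactant appears in one of the two products.

In `CC(=O)c1ccc([C:2]#[N+:9][S-:5])cc1`, C2-N9 is a triple bond, N9 bears a formal positive charge, and S5, now terminal, bears a formal negative charge. In `O=[C:8]=[O:7]`, C8-O7 rises to a double bond, and C8 holds the former carbonyl oxygen by a double bond as well.

B3LYP-D3(BJ)/def2-SVP for energies, geometries and harmonic frequencies alike, an ideal gas at 298.15 K and 1 atm; in this class one molecule passes through the saddle point, and barriers count from the reactant at its lowest located minimum. From electronic to Gibbs free energy a barrier adds three changes: zero-point energy, thermal enthalpy, and entropy times minus the temperature. This reaction's barrier: 34.1 kcal/mol in electronic energy, 30.9 kcal/mol in free energy; the correction is -3.2 kcal/mol. By itself the entropy term is -1.6 kcal/mol: on one molecule's way to the saddle point, translation and nearly all rotation stay as they were. 197 reactions counted for the class: a median correction of -3.4 kcal/mol, four in five between -4.0 kcal/mol and -2.9 kcal/mol; here it lies inside that range. For a further reaction of the class: its electronic barrier less 3.4 kcal/mol, margin 0.6 kcal/mol: enough in at least four of five counted reactions. What the median correction gives here, 30.7 kcal/mol, misses the computed 30.9 kcal/mol by 0.2 kcal/mol: inside the margin. On the same geometries the more reliable ωB97M-V/def2-TZVP gives this step an electronic barrier of 42.1 kcal/mol.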